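`COC[C:2](=O)[O:7]/[CH:1]=[CH:5]\[CH:4]=[N:8]\C`

N8-C2 is the bond to make and O7-C2 the bond to break in `COC[C:2](=O)[O:7]/[CH:1]=[CH:5]\[CH:4]=[N:8]\C>>COC[C:2](=O)[N:8](C)/[CH:4]=[CH:5]\[CH:1]=[O:7]`. As drawn, from left to right, this step is a 1,5-shift of an acyl group from oxygen to nitrogen. The left-hand molecule is an enol ester. O7 links the acyl carbon C2 to C1, and from C1 an unsaturated chain runs through C5 and C4 to an imine nitrogen, N8, which carries a methyl group. C2 bears its carbonyl oxygen and a methoxymethyl group, and C1 and C4 each bear one hydrogen. The right-hand molecule is an isomer of the left-hand one and is also an open chain: an amide at C2, with N8 as the amide nitrogen, joined through C4 and C5 to an aldehyde carbon, C1, with O7 as its carbonyl oxygen. Along the chain the drawn double bonds shift by one place: C1-O7 rises to a double bond, C5-C1 drops to a single bond, C4-C5 rises to a double bond, and N8-C4 drops to a single bond. N8 has two neighbouring atoms on the left and three on the right, while O7 has two on the left and one on the right. Neither side of the drawing holds a formal charge. Both reaction energies are taken between the reactant and the product, each at its lowest located minimum, the reactant side's energy being taken off the product side's; energies, geometries and harmonic frequencies alike come from B3LYP-D3(BJ)/def2-SVP, gas phase; the class is one in which one molecule becomes another; free energies are for ideal gases at 298.15 K, each species at 1 atm. This step has an electronic reaction energy of -9.2 kcal/mol; in free energy it stands at -7.4 kcal/mol: a correction of +1.8 kcal/mol. By itself the entropy term is +0.8 kcal/mol: no molecule is gained or lost, so little free motion is traded for vibration or back; zero-point energy and thermal enthalpy make up the other +1.0 kcal/mol of the correction. Class aside, over 14,077 computed steps in which one molecule becomes another, none larger than 26 non-hydrogen atoms, around a median of 0.0 kcal/mol, four in five of the corrections lie from -1.7 kcal/mol to +2.8 kcal/mol; where no class is known, nothing is added to the electronic reaction energy; keep a margin of 2.8 kcal/mol. The 156 steps counted for this class have their median correction at +1.4 kcal/mol, and four in five of the corrections lie between +0.5 kcal/mol and +2.4 kcal/mol; this step lies inside that range. To estimate the reaction energy in free energy of a further step of this class, add 1.4 kcal/mol to its electronic reaction energy and allow 1.0 kcal/mol, that range's farthest reach from its median; a margin here is on the correction alone, not on the reaction energy's own accuracy. Worked on this step, the rule by the count of molecules keeps -9.2 kcal/mol; computed: -7.4 kcal/mol; 1.8 kcal/mol apart, inside the count's margin of 2.8 kcal/mol. Worked with the class's median, -9.2 kcal/mol plus 1.4 kcal/mol comes to -7.8 kcal/mol, 0.4 kcal/mol from the computed -7.4 kcal/mol, inside the class's margin of 1.0 kcal/mol; here the class's rule comes nearer.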